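`C[C@]1([N+](=O)[O-])C[C@@:3]2(C)[N:6]=[CH:4][C@@H:1]1[N:7]=[N:8]2`

C3 carries a methyl group and C1 a hydrogen atom, and these two carbons are the bridgeheads of the reactant, `C[C@]1([N+](=O)[O-])C[C@@:3]2(C)[N:6]=[CH:4][C@@H:1]1[N:7]=[N:8]2`. Next to C1 stands a quaternary carbon bearing a methyl group and a nitro group. Next to C3 stands a methylene carbon, which is bonded to that quaternary carbon, and this pair forms one of the three two-atom links between the bridgeheads. Another link is the pair of nitrogen atoms N7 and N8, doubly bonded to each other, with N7 on C1 and N8 on C3. The remaining link is the doubly bonded pair N6 and C4, with N6 on C3 and C4 on C1; C4 bears a hydrogen atom.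

The reaction as drawn is `C[C@]1([N+](=O)[O-])C[C@@:3]2(C)[N:6]=[CH:4][C@@H:1]1[N:7]=[N:8]2>>C[C@]1([N+](=O)[O-])C[C:3](C)=[N:6][CH:4]=[CH:1]1.[N:7]#[N:8]`. Two bonds break, C3-N8 and N7-C1, and the two nitrogen atoms leave as dinitrogen, `[N:7]#[N:8]`, in which N7-N8 is a triple bond. In the ring left behind, C3-N6 rises to a double bond, C1-C4 rises to a double bond, and C4-N6 drops to a single bond.

The organic product, `C[C:3]1=[N:6][CH:4]=[CH:1][C@@](C)([N+](=O)[O-])C1`, has a six-membered ring containing one nitrogen atom. Going round this ring, the quaternary carbon is bonded to the methylene carbon, then come C3, N6, C4 and C1, and C1 closes the ring to the quaternary carbon. Every substituent stays on the atom that bore it in the reactant. The methyl group stands on C3, now the carbon of a carbon-nitrogen double bond. C4 and C1 each keep their hydrogen atom and now form a carbon-carbon double bond. The methyl and nitro groups remain together on the quaternary carbon, next to C1.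

This reaction's class has a card, which rests on 40 reactions of our own computing; each is, as drawn, a retro-Diels-Alder loss of dinitrogen from the bicyclic adduct of an azine and an alkene, and has a path that joins its two ends; all of them start from the adduct of a 1,2,4-triazine and a 1,1-disubstituted alkene. At ωB97M-V/def2-TZVP//B3LYP-D3(BJ)/def2-SVP in the gas phase, all energies are electronic; a barrier counts from the minimum at the reactant end of the path. The card's barriers have a median of 10.2 kcal/mol; eight of ten lie between 9.3 kcal/mol and 11.2 kcal/mol. As an estimate for a member left out, the median of the others has a mean absolute error of 0.7 kcal/mol; for 100% of the members it lies within two kcal/mol. For this reaction the estimate, the median of the other members, is 10.2 kcal/mol. The barrier from the calculation itself is 10.7 kcal/mol. That lies inside the span of the card's middle eight tenths. The estimate is 0.5 kcal/mol too low; this miss is about as large as the card's mean error, 0.7 kcal/mol. At the saddle point, C3-N8 measures 1.80 Å to 1.87 Å in eight of ten of the card's reactions, 1.82 Å by the card's estimate and 1.80 Å in the calculation; N7-C1 measures 1.77 Å to 1.84 Å in eight of ten of the card's reactions, 1.82 Å by the card's estimate and 1.85 Å in the calculation. By how far its bonds have changed, this is an early transition state.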